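Which bonds change when this ring comes apart in `CO[C:9]1=[C:1](C(F)(F)F)[O:3][C:7](=[O:10])[C:8]1=[O:4]>>CO[C:9]([C:1](C(F)(F)F)=[O:3])=[C:8]=[O:4].[C-:7]#[O+:10]`, and how high is the barrier?

Let us take it slowly, starting with what sits on the ring. The reactant is a five-membered ring of C9, C1, O3, C7 and C8. C9 carries a methoxy group and C1 carries a trifluoromethyl group, and these two carbons share the ring's carbon-carbon double bond. C1 is also joined to the ring oxygen O3. O3 in turn is joined to C7, which bears the carbonyl oxygen O10, and O3, C7 and O10 make up a ring ester. Beside C7 stands C8, a ketone carbon bearing O4, and C8 closes the ring through its bond to C9. The two carbonyl carbons are neighbours.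

Now look at the right-hand side. One product is carbon monoxide, made of C7 and O10 alone. For that fragment to leave, C7 has to lose both its ring neighbours: O3-C7 breaks and C7-C8 breaks. The ring is then open, and what remains is the chain O3, C1, C9, C8, O4. Go along that chain bond by bond. O3-C1 rises to a double bond. C1 is then a ketone carbon carrying the trifluoromethyl group. C9-C1 drops to a single bond. C8-C9 rises to a double bond, and C8-O4 is drawn double on both sides. C9, C8 and O4 thus form a ketene unit, with the methoxy group on C9. C7-O10, a double bond as drawn in the ring, is a triple bond in carbon monoxide. Two bonds break and none forms; everything else is a change of order.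

Each number in a solvent rests on single points at the gas-phase geometries, in electronic energy at B3LYP-D3(BJ)/def2-SVP, and is set against the gas phase; the barrier is counted from the minimum at the reactant end of the path; up to 0.5 kcal/mol counts as about the same. For this step the calculation finds a barrier of 29.5 kcal/mol in the gas phase. In the conductor-like model acetonitrile raises the barrier by 1.6 kcal/mol and toluene raises it by 0.9 kcal/mol. In SMD acetonitrile raises the barrier by 2.9 kcal/mol and toluene raises it by 1.9 kcal/mol. Between the conductor-like model and SMD the barrier differs most for acetonitrile: by 1.3 kcal/mol, SMD's being the higher. By charge is meant the IAO charge. The labelled atoms are, as drawn, the ring atoms C1, O3, C7, C8 and C9 and the carbonyl oxygens O4 and O10, and at them O3-C7 and C7-C8 break, O3-C1 and C8-C9 rise to double bonds, C9-C1 drops to a single bond, C7-O10 changes in order, and C8-O4 changes only in its computed order. Signs aside, the labelled atoms bear 0.12 e less charge at the transition state than at the reactant end of the path. In every 100 steps computed alike whose labelled atoms bear over 0.10 e less charge, signs aside, at the transition state, acetonitrile in the conductor-like model lowers the barrier in 31, raises it in 34 and leaves it about the same in 35: this step belongs to the 34 with the higher barrier; in SMD acetonitrile raises this step's barrier.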